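Which barrier does this azide and alkyne step have in two kinds of calculation, and what do I allow for on a next step of its class?

Start with what the drawing puts on the atoms that react. In the azide `FC(F)(F)c1ccc([N:7]=[N+:9]=[N-:5])cc1`, the chain of three nitrogens runs N7, N9, N5. A benzene ring sits on N7, and that ring carries a trifluoromethyl group para to N7. N9 bears the positive formal charge, and N5, at the end of the chain, bears the negative one and has no other group on it. In the alkyne `CC[C:3]#[C:1]C`, C3 bears an ethyl group and C1 bears a methyl group, and neither carbon has a hydrogen. The whole reaction as drawn is `FC(F)(F)c1ccc([N:7]=[N+:9]=[N-:5])cc1.CC[C:3]#[C:1]C>>CC[c:3]1[n:7](-c2ccc(C(F)(F)F)cc2)[n:9][n:5][c:1]1C`.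

As drawn, from left to right, this step is a 1,3-dipolar cycloaddition of an azide to an alkyne.

Now take the bonds one at a time. Two bonds form: N7-C3 and N5-C1. The two ends of the azide chain each take one carbon of the alkyne. N7, with its benzene ring, pairs with C3, the carbon with the ethyl group. N5, the bare end, pairs with C1, the carbon with the methyl group. N9, in the middle, gains no new partner and stays between N7 and N5. Both N7-N9 and N9-N5 are drawn as double bonds in the azide, and the bond order of each goes down. The bond order of C3-C1, drawn as a triple bond in the alkyne, goes down as well.

What is new in the product `CC[c:3]1[c:1](C)[n:5][n:9][n:7]1-c1ccc(C(F)(F)F)cc1` is a five-membered ring of three nitrogens and two carbons, closed by those two new bonds. In it N7 bears the benzene ring, C3 the ethyl group and C1 the methyl group, and the formal charges of the azide are gone.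

Counted from the separated molecules: electronic energies, gas phase, geometries from B3LYP-D3(BJ)/def2-SVP throughout.

This step's barrier is 21.3 kcal/mol at B3LYP/def2-SVP and 14.4 kcal/mol at B3LYP-D3(BJ)/def2-SVP: it moves by -6.9 kcal/mol.

For that change the class's median is -6.6 kcal/mol over 125 steps computed alike; eight of ten lie between -8.0 kcal/mol and -5.2 kcal/mol; this step lies inside that span.

What to allow for on a next step of this class computed alike: 1.4 kcal/mol around the barrier at B3LYP/def2-SVP with the class's median added, as in eight of ten or more of these steps.

Tried on this step: 14.7 kcal/mol expected, 14.4 kcal/mol found at B3LYP-D3(BJ)/def2-SVP: off by 0.3 kcal/mol, inside the allowance.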